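What does this reaction do to its atoms, and how high is its barrier?

Start with the drawing, `c1ccc(/[CH:4]=[CH:7]/[CH2:6][SiH3:1])cc1>>c1ccc([C@H:4]([SiH3:1])[CH:7]=[CH2:6])cc1`, and with what sits on the three carbons of the chain: a phenyl ring and one hydrogen on C4, one hydrogen on C7, and two hydrogens and the silyl group on C6.

The step drawn here, read from left to right, is a 1,3-silyl shift of an allylsilane.

Take the reactant on its own. Its chain runs from the phenyl ring through C4, C7 and C6 to Si1. C4 and C7 share the double bond, drawn trans, with the phenyl ring on one end and C6 on the other. C6 is a saturated methylene carbon, and it holds Si1 by a single bond. Si1 bears three hydrogens and has C6 as its one carbon neighbour. No atom of the reactant carries a formal charge.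

Now read the two sides label by label. Si1 is attached to C6 on the left and to C4 on the right, so Si1-C4 forms and Si1-C6 breaks. C7 stands between these two carbons, and Si1 is bonded to it on neither side. C6-C7, a single bond on the left, rises to a double bond. C4-C7, a double bond on the left, drops to a single bond. Every hydrogen stays on the atom that holds it in the reactant, and the phenyl ring stays on C4. Both sides contain the same atoms, so the two molecules are isomers.

The reactant has no stereocentre. New in the product is a terminal vinyl group, made of C7 and C6, with C6 as its methylene end. Also new is a saturated C4 that bears the phenyl ring, the silyl group, C7 and one hydrogen. These four different groups make C4 a stereocentre, and the product is drawn as one of its two mirror forms.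

Counted from the reactant at its lowest located minimum; in this class one molecule passes through the saddle point; all at B3LYP-D3(BJ)/def2-SVP in the gas phase, the geometries and harmonic frequencies too. Added here is the change in zero-point energy, the energy that a molecule's vibrations keep even at absolute zero. 48.2 kcal/mol in electronic energy, 47.1 kcal/mol with zero-point energy: a correction of -1.1 kcal/mol. In the 145 reactions counted for this class the median correction is -1.1 kcal/mol, four in five from -1.3 kcal/mol to -0.9 kcal/mol. Among these reactions a correction of -1.1 kcal/mol brought the electronic barrier to the one with zero-point energy, within a margin of 0.2 kcal/mol, in at least four cases in five. Here: 48.2 kcal/mol less 1.1 kcal/mol leaves 47.1 kcal/mol, against 47.1 kcal/mol computed: 0.0 kcal/mol apart, inside the margin.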